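What has to happen to the bonds in `C[C:7](=[O:9])[O:5][CH2:6][CH2:4]c1ccco1>>C[C:7]([OH:9])=[O:5].c1coc([CH:4]=[CH2:6])c1`, and how much does its barrier depend on the way it is calculated?

The bonds to be made and broken come straight from the labels: H4-O9 forms, while H4-C4 and C6-O5 break. The step drawn here, read from left to right, is an ester pyrolysis (syn elimination of an acid from a carboxylic or carbonic ester).

Take the reactant part by part. It is the acetate ester `C[C:7](=[O:9])[O:5][CH2:6][CH2:4]c1ccco1`. C7 carries a methyl group, a double bond to O9 and a single bond to O5. O5 links C7 to a chain of two methylene carbons: C6 stands on O5, and C4 stands on the ring. Each of these two carbons bears two hydrogens, and H4 is one of the pair on C4. The ring on C4 is a furan, five atoms with one oxygen among them, joined to C4 through a carbon next to that oxygen. Neither the furan ring nor the methyl group on C7 has a bond on the list of changes.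

H4 passes from C4 to O9, and C6 parts from O5. C7-O9 drops to a single bond, O5-C7 rises to a double bond, and C4-C6 rises to a double bond. At the saddle point the reacting atoms H4, C4, C6, O5, C7 and O9 form a ring of six atoms. The new molecules are acetic acid, `C[C:7](=[O:5])[OH:9]`, with H4 as its hydroxyl hydrogen on O9 and O5 as its carbonyl oxygen, and the vinyl furan `[CH2:6]=[CH:4]c1ccco1`, where C4 now bears one hydrogen and C6 two.

Electronic energies in the gas phase, barriers from the reactant at its lowest located minimum; both levels on geometries from B3LYP-D3(BJ)/def2-SVP. This step's barrier is 45.8 kcal/mol at B3LYP/def2-SVP and 45.7 kcal/mol at B3LYP-D3(BJ)/def2-SVP: it moves by -0.1 kcal/mol. Eight of ten of the 151 steps of its class computed alike show a move between -1.1 kcal/mol and +0.7 kcal/mol, with a median of -0.2 kcal/mol: this step lies inside that span. The class's median move, -0.2 kcal/mol, is small: what counts on a next step of this class computed alike is the allowance: the barrier at B3LYP/def2-SVP with the median added came within 0.9 kcal/mol of the barrier at B3LYP-D3(BJ)/def2-SVP in eight of ten or more of these steps. For this step the sum is 45.6 kcal/mol and the barrier at B3LYP-D3(BJ)/def2-SVP 45.7 kcal/mol: 0.1 kcal/mol apart, within the allowance; with nothing added the two barriers lie 0.1 kcal/mol apart; this step is itself among the 151 steps counted.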